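Question: for the step `C[C:7]1=[C:3](c2cc(F)cc(F)c2)[CH2:9]S[CH2:4]1>>C[c:7]1[c:3](-c2cc(F)cc(F)c2)[cH:9]s[cH:4]1.[H][H]`, which bonds change, how high is the barrier, and where along the path does the transition state lie?

C9 carries H9 and C4 carries H4, and the sulfur stands between these two carbons. Each of them also carries a second hydrogen, which stays in place. C9 is joined to C3, which bears the difluorophenyl group. C4 is joined to C7, which bears the methyl group. C3 and C7 are linked by the double bond of the ring. As drawn, from left to right, this step is a loss of dihydrogen from a five-membered ring (a 1,4-elimination across the ring). Three bonds are drawn to change: H9-H4 forms, while H9-C9 and C4-H4 break.

From these structures the forecaster reasoned that H9 and H4 would leave in one concerted motion. It expected a single transition state with no intermediate on the way. The forecaster argued that H9-C9 and C4-H4 would have to break largely before H9-H4 could pay back, and it expected a demanding climb. The forecaster reasoned that the difluorophenyl group would stabilise charge or radical character at C9 better than the methyl group could at C4, which is probably mistaken, since an aryl group on C3 can conjugate with such a centre at C4 but not with one at C9. On that premise it expected H9-C9 to run slightly ahead of the other changes. The forecaster reasoned that a strongly energy-releasing step with small structural change should have a central transition state.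

Now to the path. Energies are given in electronic energy at B3LYP-D3(BJ)/def2-SVP in the gas phase and a barrier is counted from the minimum at the reactant end of the path, unless something else is named. The charges are IAO charges and the bond orders are of Wiberg's kind, in the IAO basis.

Where does the transition state lie? The transition state lies at 36% of the stretch of the path in which the bonds change. The blind forecast that the transition state would be central holds: early or late is judged here by the bond orders: on average the three forming and breaking bonds have come 50% of their way at the transition state (early under 40%, late over 60%), which makes it central; the place on the way, in per cent of the stretch, is a second measure.

How high does it stand? The calculation gives a barrier that comes to 62.6 kcal/mol above the minimum at the reactant end of the path, in electronic energy at ωB97M-V/def2-TZVP//B3LYP-D3(BJ)/def2-SVP in the gas phase. On the path itself the computed climb is a barrier that comes to 59.3 kcal/mol above the minimum at the reactant end of the path, in electronic energy at B3LYP-D3(BJ)/def2-SVP in the gas phase. The blind forecast of 58.0 kcal/mol for the barrier in electronic energy above the minimum at the reactant end of the path at B3LYP-D3(BJ)/def2-SVP in the gas phase came out 1.3 kcal/mol too low, which counts as a hit.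

How do H9-C9 and C4-H4 compare along the path? Along the path C4-H4 and H9-C9 change together. On the sequence of H9-C9 and H9-H4, the blind forecast that H9-C9 would change before H9-H4 along the path has the numbers leaning in its favour: the bond orders below put H9-C9 slightly ahead, though not by enough on every measure for a firm call. The forecast that the path would run in one stage holds: along the path the bonds change in one stage.

Turn next to H9-H4, H9-C9 and C4-H4: 51% of the way along the stretch of the path in which the bonds change, the electronic energy at B3LYP-D3(BJ)/def2-SVP in the gas phase lies 55.6 kcal/mol above the minimum at the reactant end of the path; H9-H4 measures 0.88 Å (bond order 0.68), H9-C9 measures 1.70 Å (0.25), C4-H4 measures 1.71 Å (0.24). Then, with H9-H4 still in view, 98% of the way along that stretch, the energy lies at 34.4 kcal/mol; H9-H4 measures 0.77 Å (bond order 0.93), H9-C9 measures 2.14 Å (0.05), C4-H4 measures 2.15 Å (0.04).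

From the point at 98% of that stretch the energy has 19.7 kcal/mol yet to fall to the minimum at the product end of the path. The step has a reaction energy that comes to 14.7 kcal/mol between the minima at the two ends of the path, in electronic energy at B3LYP-D3(BJ)/def2-SVP in the gas phase. At this level the step is uphill, so the forecaster's guess that it would be strongly energy-releasing does not hold.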